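Here is the step I am looking at, `FC(F)(F)O/[C:6]([CH:1]=[CH2:9])=[CH:4]/[CH:7]=[CH:11]\[CH3:3]>>FC(F)(F)O[C:6](=[CH:1]/[CH3:9])/[CH:4]=[CH:7]\[CH:11]=[CH2:3]`: how high is its barrier, and what does its transition state look like?

On seeing these structures the forecaster thought of one hydrogen migrating inside one molecule, with the double bonds of a conjugated triene moving along the chain. You can read that chain off the drawing yourself. C3 is the methyl end and carries H3. From C3 the chain runs through C11, C7, C4, C6 and C1 to C9, the methylene end. On the left the double bonds are C11-C7, C4-C6 and C1-C9. On the right they are C3-C11, C7-C4 and C6-C1. So H3-C3 breaks and H3-C9 forms, while C3-C11, C7-C4 and C6-C1 each rise to a double bond, and C11-C7, C4-C6 and C1-C9 each drop to a single bond. The trifluoromethoxy group stands on C6 through its oxygen, and that link is drawn alike on both sides.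

The step drawn here, read from left to right, is a [1,7]-sigmatropic hydrogen shift.

Now follow the reasoning from the structures. The forecaster reasoned that the group on C6 would have a small net influence on the moving hydrogen. It thought that the oxygen would give a little electron density to the chain, and that the trifluoromethyl part would pull some away. The forecaster argued that both sides were linearly conjugated trienes and that the step should therefore be close to thermoneutral. From that it expected the hydrogen to lie roughly midway between C3 and C9, with the transition state central along the path. The forecaster judged the height of the barrier from the closed loop of the cyclic hydrogen transfer. It expected the two distances from H3 to its carbons to be close to each other.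

Let us take the height first, and for that you need to know what the energies mean. What follows is electronic energy at ωB97X-D/def2-SVP on geometries from B3LYP-D3(BJ)/def2-SVP in the gas phase wherever nothing else is named, with each barrier counted from the reactant at its lowest located minimum. For this step, the calculation gives a 23.9 kcal/mol barrier in electronic energy above the reactant at its lowest located minimum at ωB97X-D/def2-SVP//B3LYP-D3(BJ)/def2-SVP in the gas phase. The blind forecast of 23.0 kcal/mol for the barrier in electronic energy above the reactant at its lowest located minimum at ωB97X-D/def2-SVP//B3LYP-D3(BJ)/def2-SVP in the gas phase was 0.9 kcal/mol too low, which counts as a hit.

The two sides of the step are then separated by a 1.2 kcal/mol reaction energy in electronic energy between the separate, relaxed molecules of the two sides at ωB97X-D/def2-SVP//B3LYP-D3(BJ)/def2-SVP in the gas phase.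

Now go to the transition state itself, which has a single imaginary frequency of 1460i cm-1. Take the breaking bond, with H3-C3 measuring 1.11 Å at the reactant end of the path, then H3-C3 measuring 1.37 Å at the transition state. The forecast of 1.42 Å for H3-C3 was 0.05 Å too long, which counts as a hit.

Turn next to the forming bond, where the optimised structure has H3-C9 measuring 1.37 Å, then H3-C9 measuring 1.11 Å at the product end of the path. The blind forecast of 1.43 Å for H3-C9 at the transition state was 0.06 Å too long, which counts as a hit.

Set the two side by side: H3-C9 at the transition state, 1.37 Å, and H3-C3, 1.37 Å, are about the same. The motion of the hydrogen can be read from the imaginary mode as well. H3-C9 makes up 50% of the stretching of the two forming and breaking bonds in the imaginary mode, and H3-C3 makes up 50% of the stretching of the two forming and breaking bonds in the imaginary mode.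

Lengths are one measure, and bond orders and charges are another. Here the bond orders are of Wiberg's kind, in the IAO basis and the charges are IAO charges, at B3LYP-D3(BJ)/def2-SVP. The moving hydrogen has an H3-C9 bond order of 0.45 at the transition state and an H3-C3 bond order of 0.46. Along the chain, the calculation has a C3-C11 bond order of 1.37, a C7-C4 bond order of 1.42 and a C6-C1 bond order of 1.42. The remaining three links of the chain have a C11-C7 bond order of 1.45, a C4-C6 bond order of 1.38 and a C1-C9 bond order of 1.37.

Now look at the three atoms of the transfer, one at a time. H3 carries a charge of 0.14 e on H3 at the reactant end of the path, then a charge of 0.16 e on H3 at the transition state. C3 has a charge of -0.39 e on C3 at the reactant end of the path, then a charge of -0.33 e on C3 at the transition state. C9 has a charge of -0.27 e on C9 at the reactant end of the path, then a charge of -0.33 e on C9 at the transition state.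

That leaves your second question, the look of the transition state. H3-C9 stands at 48% of its change in bond order, and H3-C3 stands at 51% of its change in bond order. On average the two forming and breaking bonds stand at 50% of their change in bond order, with a synchronicity of 0.97 at the transition state. At the transition state, H3-C3 and H3-C9 are about equally far along, and along the path the bonds change in one stage. The blind forecast that the transition state would be central holds: the saddle point is central.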